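The starting material is a five-membered carbon ring, `COC[C:3]1([N+:1](=[O:2])[O-:6])CCC[CH2:8]1`. C3 is the busy ring atom: it carries the nitro group through N1 and also a methoxymethyl arm. Its ring neighbour C8 carries H8. O6 sits on N1, so the hydrogen on C8 and an oxygen of the nitro group are both close to the reacting centre in the drawing. The whole step is `COC[C:3]1([N+:1](=[O:2])[O-:6])CCC[CH2:8]1>>COC[C:3]1=[CH:8]CCC1.[N:1](=[O:2])[OH:6]`.

The step drawn here, read from left to right, is a five-centre loss of nitrous acid from a nitroalkane.

Reading the two sides, one bond must form, H8-O6, and two must break, H8-C8 and C3-N1. C8-C3 rises to a double bond. The open questions are plain enough. How far has each of these bonds come at the top of the climb? Where does that point lie between reactant and product? How much does it cost, and where does the step end?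

Start with the geometry. The optimised saddle point has lengths of 1.28 Å for H8-O6 and 1.36 Å for H8-C8 and 2.29 Å for C3-N1 at the transition state. The reactant has C3-N1 measuring 1.55 Å at the reactant end of the path.

To judge progress, a convention is needed: charges are IAO charges and bond orders are Wiberg bond orders in the IAO basis, at B3LYP-D3(BJ)/def2-SVP. For the carbon-nitrogen bond, C3-N1 has covered 77% of the way to its product bond order at the transition state. What about the hydrogen's two partners? At the transition state, H8-C8 and H8-O6 are about equally far along, and at the transition state, C3-N1 is further along than H8-C8. Overall, on average the three forming and breaking bonds stand at 63% of their change in bond order at the transition state, and this is a late transition state.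

Which atoms actually move across the top? The saddle point has a single imaginary frequency of 1351i cm-1. In that motion, H8-O6 makes up 49% of the stretching of the three forming and breaking bonds in the imaginary mode, and C3-N1 makes up 0% of the stretching of the three forming and breaking bonds in the imaginary mode.

Is there a second stage to look for? In the calculation, the path has a single stage.

Now the cost. Unless something else is named, an energy here is an electronic energy at ωB97M-V/def2-TZVP on geometries from B3LYP-D3(BJ)/def2-SVP in the gas phase and a barrier is counted from the minimum at the reactant end of the path. The calculation puts the step at a barrier of 43.9 kcal/mol above the minimum at the reactant end of the path, in electronic energy at ωB97M-V/def2-TZVP//B3LYP-D3(BJ)/def2-SVP in the gas phase.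

And the end point? The two products lie at a reaction energy that comes to 11.6 kcal/mol between the minima at the two ends of the path, in electronic energy at ωB97M-V/def2-TZVP//B3LYP-D3(BJ)/def2-SVP in the gas phase.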